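I start at the reactant end, with the two partners as drawn: `C[C:4](O)=[O:6].C[C:2](=N)[CH3:3]>>[H]/N=[C:2](/C)[O:6][C:4](C)(O)[CH3:3]`. I take them one at a time. In `C[C:4](=[O:6])O`, C4 carries a methyl group, a hydroxyl group and O6, which is doubly bonded to it. In `C[C:2]([CH3:3])=N`, C2 carries a doubly bonded nitrogen and two methyl groups, and one of those methyl groups is C3. That is my whole starting inventory.

Now I read the other side, `[H]/N=[C:2](/C)[O:6][C:4](C)([CH3:3])O`. C2 still holds the nitrogen and one methyl group. It has lost C3 and gained O6. C4 still holds its methyl group and its hydroxyl group, and it has gained C3. O6 bridges C2 and C4. I write the changes down. C3-C2 breaks. C4-C3 forms. C2-O6 forms. C4-O6 drops to a single bond. That makes two bonds that form and one that breaks.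

So the methyl group C3 moves from one carbon to the other, and O6 ties those two carbons to each other. Four atoms take part: C2, C3, C4 and O6. In the transition state they form a ring of four atoms. That ring is what I follow.

I fix my ground rules for the numbers. Barriers are counted from the complex of the two partners; unless something else is named they are given in electronic energy, in the gas phase, at B3LYP-D3(BJ)/def2-SVP. For the bonds, the bond orders are of Wiberg's kind, in the IAO basis.

Where does the transition state lie? The transition state comes at 46% of the stretch of the path in which the bonds change. I read three bonds at that spot: C4-C3, C2-O6 and C3-C2. At 46% of the stretch of the path in which the bonds change the electronic energy at B3LYP-D3(BJ)/def2-SVP in the gas phase is 96.7 kcal/mol above the complex of the two partners, with C4-C3 at 2.26 Å (bond order 0.29), C2-O6 at 1.76 Å (0.43), C3-C2 at 2.10 Å (0.39).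

How far has the bond change come there? The three forming and breaking bonds have made 45% of their change in bond order at the transition state, on average: by that measure (under 40% early, over 60% late) it is central; where it lies on the way, in per cent of the stretch, is another measure.

How high is the barrier? The climb comes out as a 96.7 kcal/mol barrier in electronic energy above the complex of the two partners at B3LYP-D3(BJ)/def2-SVP in the gas phase. Beside it stands a 99.9 kcal/mol barrier in electronic energy above the complex of the two partners at ωB97M-V/def2-TZVP//B3LYP-D3(BJ)/def2-SVP in the gas phase.

I commit to one statement on the shape of the whole thing: the path runs in one stage.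

I walk on toward the product side. C3-C2 is the bond I watch now, with C4-C3 and C2-O6 beside it. At 97% of the stretch of the path in which the bonds change the electronic energy at B3LYP-D3(BJ)/def2-SVP in the gas phase is 40.3 kcal/mol above the complex of the two partners, with C4-C3 at 1.77 Å (bond order 0.90), C2-O6 at 1.41 Å (0.93), C3-C2 at 2.45 Å (0.02). At 97% of that stretch the path is not yet at its end: the energy there lies 30.3 kcal/mol above the minimum at the product end of the path. The step carries a reaction energy of 10.0 kcal/mol in electronic energy between the minima at the two ends of the path at B3LYP-D3(BJ)/def2-SVP in the gas phase.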